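What can be read off the drawing alone? The reactant `[H]/N=[CH:6]/[C:7](C)=[N:5]\[C:8](C)(C)[CH3:2]` carries a tertiary carbon, C8, on the nitrogen N5. C8 bears two methyl groups and the carbon C2, whose hydrogen H2 takes part. N5 is doubly bonded to C7, which holds a methyl group of its own and is joined to C6. C6 is the carbon of a second imine unit, with one hydrogen on it and an N-H group at its end. The products are `[CH2:2]=[C:8](C)C`, `C[C:7]#[N:5]` and `[CH2:6]=N`. To get there, C6-H2 forms. C2-H2 breaks, C8-N5 breaks, and C7-C6 breaks. C8-C2 rises to a double bond, and C7-N5 rises to a triple bond. The reacting atoms H2, C2, C8, N5, C7 and C6 make a ring of six atoms at the transition state.

What would one say with no number at hand? The forecaster reasoned that a strong bond from an unactivated methyl carbon to hydrogen must stretch before the new bonds repay anything. It reasoned also that delivery of the hydrogen to a carbon would offer no extra pull. Against this the forecaster thought that three stable fragments and the methyl groups on C8 would ease the loss of the alkyl group, and it expected a barrier set by that balance. On the sequence, the forecaster judged that the hydrogen transfer and the loosening at N5 would open the process, so that C2-H2 should change before C7-C6. The forecaster argued that C7-C6 would have no cause to break until N5 is free of its substituent. The transition state was expected to lie midway in the hydrogen transfer and thus to be central. The path as a whole was expected to run in two stages, hydrogen transfer with release of the alkene and then cleavage to the nitrile and the imine.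

Each of these claims needs a number, and each number needs its convention. For the energies, what follows is electronic energy at B3LYP-D3(BJ)/def2-SVP in the gas phase wherever nothing else is named, with each barrier counted from the minimum at the reactant end of the path. For the bonds, the bond orders are of Wiberg's kind, in the IAO basis.

Where do the four bonds stand at the start of the stretch? In the calculation, at 1% of the stretch of the path in which the bonds change the electronic energy at B3LYP-D3(BJ)/def2-SVP in the gas phase is 17.2 kcal/mol above the minimum at the reactant end of the path, with C6-H2 at 1.87 Å (bond order 0.05), C2-H2 at 1.09 Å (0.91), C8-N5 at 1.56 Å (0.94), C7-C6 at 1.56 Å (0.94).

The next thing to know is the top of the path, and what the same four bonds look like there. Where is it? The transition state comes at 55% of the stretch of the path in which the bonds change. There the six-atom ring can be inspected bond by bond: at 55% of the stretch of the path in which the bonds change the electronic energy at B3LYP-D3(BJ)/def2-SVP in the gas phase is 78.4 kcal/mol above the minimum at the reactant end of the path, with C6-H2 at 1.25 Å (bond order 0.56), C2-H2 at 1.45 Å (0.35), C8-N5 at 2.03 Å (0.40), C7-C6 at 2.00 Å (0.40).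

How high is that, stated as a barrier? The path's own level yields a 78.4 kcal/mol barrier in electronic energy above the minimum at the reactant end of the path at B3LYP-D3(BJ)/def2-SVP in the gas phase. A single-point energy on the same geometries returns an 85.0 kcal/mol barrier in electronic energy above the minimum at the reactant end of the path at ωB97M-V/def2-TZVP//B3LYP-D3(BJ)/def2-SVP in the gas phase. On the height, the blind forecast of 46.0 kcal/mol for the barrier in electronic energy above the minimum at the reactant end of the path at B3LYP-D3(BJ)/def2-SVP in the gas phase came out 32.4 kcal/mol too low.

What of the place of the saddle point among the bond changes? The blind forecast that the transition state would be central does not hold: judged by how far the bond changes have come, the transition state is late.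

Do the changes at C6 come apart from each other? The computed bond orders say that along the path C7-C6 and C6-H2 change together. For the two bonds of the proposed sequence, the blind forecast that C2-H2 would change before C7-C6 along the path stays open: the calculation does not settle it.

That leaves the number of stages. The forecast that the path would run in two stages does not hold: along the path the bonds change in one stage.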